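Two paths leave from the same pair of molecules, `COC(=O)[CH:5]=[N+:3]=[N-:8]` and `C1[CH:6]=[CH:4]1`, and the first thing to establish is what separates them. Path 2 is written `COC(=O)[CH:5]=[N+:3]=[N-:8].C1[CH:6]=[CH:4]1>>COC(=O)[C@@H:5]1[N:3]=[N:8][C@H:4]2C[C@@H:6]12`. Path 1 is written `COC(=O)[CH:5]=[N+:3]=[N-:8].C1[CH:6]=[CH:4]1>>COC(=O)[C@@H:5]1[N:3]=[N:8][C@@H:4]2C[C@H:6]12`.

What can be read from these drawings alone? In the first molecule, C5 carries a hydrogen and the ester group and is joined to the chain of N3 and N8. In the second, C6 and C4 are the two doubly bonded carbons of a three-membered ring, and a methylene carbon is the third member. The two ends of that double bond are drawn alike. Swapping C6 and C4 gives the same molecule, and the fork therefore cannot lie in the choice of which ring carbon meets which end of the chain.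

Which bonds change? On both paths, two bonds form: C5-C6 and N8-C4. In the same step, C5-N3 drops to a single bond and C6-C4 drops to a single bond. A new five-membered ring closes through C5, N3, N8, C4 and C6, and it stays fused to the three-membered ring.

The bonds are the same on both paths. What differs is the name of the product. Path 2 ends at `COC(=O)[C@@H:5]1[N:3]=[N:8][C@H:4]2C[C@H:6]21` and path 1 ends at `COC(=O)[C@@H:5]1[N:3]=[N:8][C@@H:4]2C[C@@H:6]21`. These two structures share every connection. C5 keeps its stereo mark in both, and the marks at C4 and C6 are reversed between them.

A difference of that kind leaves several matters open, and the drawing settles none of them. Does it appear in the height of the barrier? Does it appear in the transition states themselves? Does it appear in the energies of the two products? Each of these questions needs a number of its own.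

The shape of the saddle point comes before any energy. On both paths the reacting atoms form a ring of five atoms, and in both transition states the ester carbonyl group is s-trans to the reacting C5-N3 double bond. Heights can be compared once the terms are fixed: the level is ωB97M-V/def2-TZVP//B3LYP-D3(BJ)/def2-SVP in the gas phase and the energies are given in electronic energy, unless something else is named; a barrier is counted from the separated molecules.

How high is the barrier on each path? In the calculation, the barrier in electronic energy above the separated molecules at ωB97M-V/def2-TZVP//B3LYP-D3(BJ)/def2-SVP in the gas phase on path 2, 12.4 kcal/mol, and that on path 1, 12.4 kcal/mol, are about the same.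

Is there any gap between them to speak of? The barrier in electronic energy above the separated molecules at ωB97M-V/def2-TZVP//B3LYP-D3(BJ)/def2-SVP in the gas phase of path 1 and that of path 2 lie 0.0 kcal/mol apart, which counts as about the same.

The next thing a careful reader asks for is the verdict on the fork itself. Path 1 and path 2 lie too close to name a winner.

The barriers are only one measure, and the structures at the saddle points still have to be inspected. Distances and charges come next. The bond orders are of Wiberg's kind, in the IAO basis and the charges are IAO charges, at B3LYP-D3(BJ)/def2-SVP.

Set side by side, the optimised structures answer the second question: the two paths are about the same in the C5-C6 distance, the N8-C4 distance, the charge on C5, the charge on N8, the charge on C6 and the charge on C4, all at the transition state.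

Where on the path do these saddle points stand? The transition state is early in both paths.

Now the other end of each path, the two products. Path 2 comes to a reaction energy of -58.4 kcal/mol in electronic energy between the separate, relaxed molecules of the two sides at ωB97M-V/def2-TZVP//B3LYP-D3(BJ)/def2-SVP in the gas phase on path 2. Path 1 comes to a reaction energy of -57.7 kcal/mol in electronic energy between the separate, relaxed molecules of the two sides at ωB97M-V/def2-TZVP//B3LYP-D3(BJ)/def2-SVP in the gas phase on path 1. The reaction energy in electronic energy between the separate, relaxed molecules of the two sides at ωB97M-V/def2-TZVP//B3LYP-D3(BJ)/def2-SVP in the gas phase on path 2, -58.4 kcal/mol, and that on path 1, -57.7 kcal/mol, are about the same.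

One check remains, on the barriers again: the same optimised structures, taken at the level that produced them. Path 2 has an 8.8 kcal/mol barrier in electronic energy above the separated molecules at B3LYP-D3(BJ)/def2-SVP in the gas phase on path 2. Path 1 has an 8.2 kcal/mol barrier in electronic energy above the separated molecules at B3LYP-D3(BJ)/def2-SVP in the gas phase on path 1. Side by side, the barrier in electronic energy above the separated molecules at B3LYP-D3(BJ)/def2-SVP in the gas phase on path 2, 8.8 kcal/mol, and that on path 1, 8.2 kcal/mol, are about the same.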